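Student: When someone quotes "the barrier" of this cycloaddition, which number do they mean?

Tutor: Let us look at the structures before any number. The diene `F[C:6]([CH:1]=[CH2:3])=[CH2:4]` carries a fluorine on C6, next to the methylene end C4, while C1 and C3 bear only hydrogens. The partner `O=C1CC[CH:7]=[C:8]1Br` is a five-membered ring whose double bond joins C7 and C8. C8 bears a bromine and sits beside the carbonyl carbon; C7 bears one hydrogen. C3-C8 forms and C4-C7 forms. C3-C1, C6-C4 and C8-C7 each drop to a single bond, and C1-C6 rises to a double bond. The reacting atoms make a ring of six atoms at the saddle point, which is exo, and the product is `O=C1CC[C@@H]2CC(F)=CC[C@]12Br`.

The forecaster reasoned that fluorine would do next to nothing for the diene. It thought that the placement of C6 relative to the carbonyl-bearing carbon would push the barrier upward. The forecaster judged that C8 would be the harder end to bond, since it ends up with four non-hydrogen neighbours. It expected a barrier somewhat above that of a plain diene with a plain cyclic enone. For the reaction energy, the forecaster argued that trading two pi bonds for two sigma bonds should release much energy, but that the ring fusion and the substituted C8 would trim the gain.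

Now a convention is needed: unless something else is named, an energy here is an electronic energy at ωB97M-V/def2-TZVP on geometries from B3LYP-D3(BJ)/def2-SVP in the gas phase, and a barrier is counted from the separated molecules. For this saddle point the calculation finds a barrier in electronic energy above the separated molecules at ωB97M-V/def2-TZVP//B3LYP-D3(BJ)/def2-SVP in the gas phase that comes to 22.5 kcal/mol. The blind forecast of 23.5 kcal/mol for the barrier in electronic energy above the separated molecules at ωB97M-V/def2-TZVP//B3LYP-D3(BJ)/def2-SVP in the gas phase lies 1.0 kcal/mol over the calculated value and counts as a hit. As for the other side of the step, the blind forecast of -29.0 kcal/mol for the reaction energy in electronic energy between the separate, relaxed molecules of the two sides at ωB97M-V/def2-TZVP//B3LYP-D3(BJ)/def2-SVP in the gas phase lies 15.2 kcal/mol over the calculated value.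

From the bare electronic energy we walk on, one kind of energy at a time. To begin, going from electronic energy to electronic energy with zero-point energy at B3LYP-D3(BJ)/def2-SVP in the gas phase raises the barrier, counted from the separated molecules, by 1.6 kcal/mol. Next, going from electronic energy to enthalpy at B3LYP-D3(BJ)/def2-SVP in the gas phase moves the barrier, counted from the separated molecules, by 0.9 kcal/mol, which counts as about the same. The free energy is another matter: going from electronic energy to free energy (harmonic, 1 atm) at B3LYP-D3(BJ)/def2-SVP in the gas phase raises the barrier, counted from the separated molecules, by 15.2 kcal/mol. That leaves a barrier in free energy (harmonic, 1 atm) above the separated molecules at ωB97M-V/def2-TZVP//B3LYP-D3(BJ)/def2-SVP in the gas phase that comes to 37.7 kcal/mol.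

The treatment of low modes after Grimme places each vibration's entropy between that of a harmonic oscillator and that of a free rotor, closer to the rotor the softer the vibration, while zero-point energy and enthalpy stay harmonic. With it the same saddle point has a barrier in free energy (low modes after Grimme, 1 atm) above the separated molecules at ωB97M-V/def2-TZVP//B3LYP-D3(BJ)/def2-SVP in the gas phase that comes to 38.1 kcal/mol. Changing the standard state as well yields a barrier in free energy (low modes after Grimme, 1 M) above the separated molecules at ωB97M-V/def2-TZVP//B3LYP-D3(BJ)/def2-SVP in the gas phase that comes to 36.2 kcal/mol.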